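Draw the two partners and start with what sits on the reacting atoms. The azide is `Clc1ccc([N:1]=[N+:4]=[N-:3])cc1`: N1 carries the para-chlorophenyl ring, N4 is the middle nitrogen and N3 is the bare terminal one. The alkene is `C[C:7](C)=[CH:8]OC(F)(F)F`: C7 carries two methyl groups, and C8 carries one hydrogen and the trifluoromethoxy group through its oxygen.

Either end of the azide can reach either end of the alkene, and this gives a fork of two orientations. Put C7 on the terminal nitrogen and the reaction as drawn is `Clc1ccc([N:1]=[N+:4]=[N-:3])cc1.C[C:7](C)=[CH:8]OC(F)(F)F>>C[C:7]1(C)[N:3]=[N:4][N:1](c2ccc(Cl)cc2)[C@@H:8]1OC(F)(F)F`: N1-C8 forms and N3-C7 forms. Put C7 on the substituted nitrogen and it is `Clc1ccc([N:1]=[N+:4]=[N-:3])cc1.C[C:7](C)=[CH:8]OC(F)(F)F>>C[C:7]1(C)[N:1](c2ccc(Cl)cc2)[N:4]=[N:3][C@H:8]1OC(F)(F)F`: N1-C7 forms and N3-C8 forms. In both orientations C7-C8 drops to a single bond. On both paths N1-N4 drops to a single bond as well. Each product is a five-membered ring with one nitrogen-nitrogen double bond. In the first product the aryl-bearing nitrogen is bonded to the carbon with the trifluoromethoxy group, and the dimethyl carbon is bonded to the bare nitrogen. In the second product the aryl-bearing nitrogen is bonded to the dimethyl carbon, and the trifluoromethoxy carbon is bonded to the bare nitrogen.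

The forecaster reasoned that the oxygen on C8 would push electron density through the double bond toward C7. It reasoned, mistakenly, that the two methyl groups on C7 would add to this push, when in fact they push the other way, toward C8. The forecaster thought that the trifluoromethyl group on that oxygen would weaken the donation and leave its direction alone. It reasoned that N3 would be the electrophilic end of the azide and that N1 would be the nucleophilic end. The forecaster expected that the best orbital match would pair N3 with C7 and N1 with C8. It argued that the aryl-bearing N1 would also sit best on the less substituted C8. The forecaster expected that the path with C7 on the terminal nitrogen would have the lower barrier and that the reverse orientation would sit noticeably higher.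

Now the barriers: unless the sentence names something else, read every energy as electronic energy at ωB97M-V/def2-TZVP on geometries from B3LYP-D3(BJ)/def2-SVP in the gas phase and every barrier as measured from the separated molecules. The blind forecast that the methyl-bearing carbon at terminal nitrogen path would have the lower barrier does not hold: the barrier in electronic energy above the separated molecules at ωB97M-V/def2-TZVP//B3LYP-D3(BJ)/def2-SVP in the gas phase on the methyl-bearing carbon at substituted nitrogen path, 21.8 kcal/mol, and that on the methyl-bearing carbon at terminal nitrogen path, 21.5 kcal/mol, are about the same.

What do the two saddle points look like? On the terminal-nitrogen path the reacting atoms form a ring of five atoms at the transition state. By bond order is meant the Wiberg bond order in the IAO basis, at B3LYP-D3(BJ)/def2-SVP. With that measure in hand, look at the two forming bonds of each path. At the saddle point of the path with C7 on N3, N1-C8 stands at 30% of its change in bond order at the transition state of the methyl-bearing carbon at terminal nitrogen path, and N3-C7 stands at 39% of its change in bond order. Turning to the path with C7 on N1, N1-C7 stands at 29% of its change in bond order at the transition state of the methyl-bearing carbon at substituted nitrogen path, and N3-C8 stands at 39% of its change in bond order. The two paths are about the same in the mean share of their change in bond order that the two forming bonds have made and the synchronicity, all at the transition state. As for the position along the way from starting materials to ring, the transition state is early in both paths.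

Back to the heights of the two saddle points. The barrier in electronic energy above the separated molecules at ωB97M-V/def2-TZVP//B3LYP-D3(BJ)/def2-SVP in the gas phase of the methyl-bearing carbon at terminal nitrogen path and that of the methyl-bearing carbon at substituted nitrogen path lie 0.3 kcal/mol apart, which counts as about the same. The methyl-bearing carbon at terminal nitrogen path and the methyl-bearing carbon at substituted nitrogen path lie too close to name a winner.

The two rings differ in which atoms sit next to each other, and the next thing to read is the energy of each ring against the starting materials. The reaction energy in electronic energy between the separate, relaxed molecules of the two sides at ωB97M-V/def2-TZVP//B3LYP-D3(BJ)/def2-SVP in the gas phase on the methyl-bearing carbon at substituted nitrogen path, -28.4 kcal/mol, is higher than that on the methyl-bearing carbon at terminal nitrogen path, -34.0 kcal/mol.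

A second pair of barrier figures for the same two saddle points remains to be read. The barrier in electronic energy above the separated molecules at B3LYP-D3(BJ)/def2-SVP in the gas phase on the methyl-bearing carbon at substituted nitrogen path, 16.0 kcal/mol, and that on the methyl-bearing carbon at terminal nitrogen path, 15.1 kcal/mol, are about the same.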